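How high is the barrier of this ring closure, and how much does the number depend on the surroundings in which it is evaluated?

Start with the ring in which the bonds change, and read it off the reaction `CC(C)/[CH:7]=[S+:5]/[O-:4].Brc1ccc([CH:3]=[CH2:6])cc1>>CC(C)[C@@H:7]1[S:5][O:4][CH2:6][C@@H:3]1c1ccc(Br)cc1`. At the transition state, which is endo, the reacting atoms C7, S5, O4, C6 and C3 form a ring of five atoms.

Three of those atoms come from the sulfur-bearing partner, `CC(C)/[CH:7]=[S+:5]/[O-:4]`. There C7 carries one hydrogen and an isopropyl group and is double-bonded to S5, and S5, with a formal plus charge, carries O4, with a formal minus charge. The other two atoms come from `[CH2:6]=[CH:3]c1ccc(Br)cc1`, a styrene with the bromine para to the vinyl group. In it, C3 is the vinyl carbon attached to the aryl ring and C6 is the methylene end.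

Now follow the drawn atoms. The chain C7, S5, O4 has two ends, and the vinyl group has two ends, so each end of the chain finds a carbon of the vinyl group. C7-C3 forms and O4-C6 forms in the same step. C7-S5 drops to a single bond, and C3-C6 drops to a single bond.

In the product, `CC(C)[C@@H:7]1[S:5][O:4][CH2:6][C@@H:3]1c1ccc(Br)cc1`, a five-membered ring runs from S5 to O4, C6, C3, C7 and back to S5. S5 and O4 carry no formal charge there. The isopropyl group stays on C7 and the bromoaryl group stays on C3, so the two substituents stand on neighbouring ring carbons, both of them stereocentres, and C6 is the ring carbon with two hydrogens. The bromine, the aryl ring and the isopropyl group keep all their bonds.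

The height of the barrier is a matter for the calculation.

Energies are electronic, at B3LYP-D3(BJ)/def2-SVP; the barrier is counted from the complex of the two partners; each number in a solvent rests on single points at the gas-phase geometries and is set against the gas phase; 0.5 kcal/mol or less counts as about the same.

The calculation gives this endo transition state a barrier of 16.3 kcal/mol in the gas phase.

The conductor-like model raises the barrier by 0.1 kcal/mol in acetonitrile and raises it by 0.1 kcal/mol in toluene: both count as about the same as in the gas phase.

SMD lowers the barrier by 0.7 kcal/mol in acetonitrile and lowers it by 0.5 kcal/mol in toluene: the second counts as about the same as in the gas phase.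

The two continuum models part most for acetonitrile: SMD gives a barrier 0.8 kcal/mol lower than the conductor-like model.

The charges are IAO charges.

The labelled atoms are C7, the carbon bearing the isopropyl group; S5 and O4, the sulfur and the oxygen of the chain; C3, the vinyl carbon on the aryl ring; and C6, the methylene end: at them C7-C3 and O4-C6 form while C7-S5 and C3-C6 drop to single bonds, with S5-O4 drawn single on both sides.

Signs aside, the labelled atoms bear 0.54 e less charge at the transition state than at the reactant end of the path.

In every 100 steps computed alike whose labelled atoms bear over 0.10 e less charge, signs aside, at the transition state, acetonitrile in the conductor-like model lowers the barrier in 31, raises it in 34 and leaves it about the same in 35: this step belongs to the 35 with about the same barrier; in SMD acetonitrile lowers this step's barrier. Oxidised sulfur needs a larger basis than def2-SVP. On the same geometries the more reliable ωB97M-V/def2-TZVP gives this step a gas-phase barrier of 24.3 kcal/mol.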